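Notes on `CC(=O)[CH:7]=[N+:6]=[N-:3].C/[CH:2]=[CH:1]/C>>CC(=O)[C@H:7]1[N:6]=[N:3][C@H:1](C)[C@H:2]1C`.

The step drawn here, read from left to right, is a 1,3-dipolar cycloaddition of a diazo compound to an alkene.

Bonds to make: C7-C2 and N3-C1, both new on the product side. C7-N6 drops to a single bond, and C2-C1 drops to a single bond; no bond on the drawing is lost outright, and no atom leaves either partner. The left-hand molecule is `CC(=O)[CH:7]=[N+:6]=[N-:3]`, diazoacetone: a chain of C7, N6 and N3 with a formal plus on N6 and a formal minus on N3. C7 carries one hydrogen and an acetyl group, a carbonyl carbon with a methyl on it. The other molecule is `C/[CH:2]=[CH:1]/C`, trans-butene, with its two methyl groups on opposite sides of the C2-C1 double bond as drawn. C1 and C2 each carry one hydrogen and one methyl. The product `CC(=O)[C@H:7]1[N:6]=[N:3][C@H:1](C)[C@H:2]1C` is a pyrazoline, a five-membered ring running C7, N6, N3, C1, C2 and back to C7, with a double bond between N6 and N3 and no formal charges. C7, C1 and C2 are each drawn as stereocentres.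

A reaction energy is the difference between the separate, relaxed molecules of the two sides; both levels are run on one set of geometries, from B3LYP-D3(BJ)/def2-SVP; the comparison is of electronic energies in the gas phase.

From B3LYP/def2-SVP to B3LYP-D3(BJ)/def2-SVP this step's reaction energy goes from -16.9 kcal/mol to -24.6 kcal/mol: a shift of -7.7 kcal/mol.

For this class (719 counted steps), the median shift is -7.8 kcal/mol, with eight of ten between -9.7 kcal/mol and -6.3 kcal/mol; this step is among those counted and lies inside that span.

With a further step of this class in hand, the reaction energy at B3LYP-D3(BJ)/def2-SVP is estimated as the one at B3LYP/def2-SVP less 7.8 kcal/mol, with a margin of 1.9 kcal/mol, as far as that span reaches from the median; that margin is on the change of level alone.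

On this step: -16.9 kcal/mol less 7.8 kcal/mol gives -24.7 kcal/mol; the value computed at B3LYP-D3(BJ)/def2-SVP is -24.6 kcal/mol; the difference, 0.1 kcal/mol, is inside the margin.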